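How far along its path does the saddle point of this step lie, `[CH3:1][OH:5].COC[C:9](C1CCCC1)=[O:8]>>[CH2:1]=[O:5].COC[C@@H:9](C1CCCC1)[OH:8]`, and where does that stand among the steps of its class?

Two bonds have to be made, H1-C9 and H5-O8, and two have to be broken, H1-C1 and O5-H5. As drawn, from left to right, this step is an uncatalysed transfer of two hydrogens from an alcohol to a carbonyl group.

Let us go through the drawing patiently, one molecule at a time. The molecule on the left is methanol, `[CH3:1][OH:5]`: one carbon, C1, and one oxygen, O5, joined by a single bond. C1 bears three hydrogens, and H1 is the one of them that leaves. O5 bears one hydrogen, H5, and that one leaves as well. C1 has no carbon neighbour at all.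

The other molecule is a ketone, `COC[C:9](=[O:8])C1CCCC1`. Its carbonyl carbon is C9 and its carbonyl oxygen is O8, joined by a double bond. C9 carries two carbon groups. One is a cyclopentyl group, attached through a ring carbon. The other is a methoxymethyl group: a methylene carbon attached directly to C9, and on that methylene a methoxy oxygen with its methyl. The ring of the cyclopentyl group holds five carbons, all saturated, and it bears no further substituent.

Now follow the two hydrogens. H1 sits on C1 on the left of the arrow and on C9 on the right of it. H5 sits on O5 on the left and on O8 on the right. So the hydrogen taken from carbon goes to carbon, and the hydrogen taken from oxygen goes to oxygen.

On the methanol side, H1-C1 and O5-H5 break and C1-O5 rises to a double bond. That leaves two hydrogens on C1 and none on O5: the product is formaldehyde, `[CH2:1]=[O:5]`. On the ketone side, H1-C9 and H5-O8 form and C9-O8 drops to a single bond. The product is a secondary alcohol, `COC[C@H:9]([OH:8])C1CCCC1`, with O8 as its hydroxyl oxygen. C9 now bears four different substituents, the former H1, O8, the cyclopentyl group and the methoxymethyl group, and it is drawn with one definite configuration. The methoxy oxygen and the ring come through unchanged.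

Four bonds to hydrogen change in this one step, two at each molecule. The question is how far these four have come at the saddle point.

Energies are electronic, at B3LYP-D3(BJ)/def2-SVP in the gas phase, counted from the complex of the two partners; how far a bond has come means the share made of its change in Wiberg bond order between the path's two ends. 30.0 kcal/mol up to the saddle point, +8.2 kcal/mol from end to end of the path. The saddle point has H1-C9 at 1.34 Å (bond order 0.45), H5-O8 at 1.15 Å (bond order 0.48), H1-C1 at 1.33 Å (bond order 0.48) and O5-H5 at 1.23 Å (bond order 0.39). On the mean the four forming and breaking bonds have come 52% of their way at the saddle point; the 125 steps of its class computed alike show a median of 51%, eight of ten between 48% and 53%: this step lies at the upper edge of that span, within a point of its end. Halved at the median of their reaction energies, +6.0 kcal/mol, these steps show a median of 50% at the saddle points of the less uphill half and of 52% in the other half: in this class the bonds have come less far at the saddle points of the less uphill steps; this step is of the more uphill half. Three classes computed alike, in the order of their median reaction energies, each with that median and with the median of how far the bonds have come at its saddle points: a 1,3-dipolar cycloaddition of a nitrile ylide to an imine, 34 steps: -56.4 kcal/mol, 26%; a 1,3-dipolar cycloaddition of a nitrone to a nitrile, 60 steps: -16.6 kcal/mol, 40%; this step's class, 125 steps: +6.0 kcal/mol, 51%. In this step's class the bonds have come within 3 points of the class's median in eight of ten or more of the steps: so much to allow for on a next step of the class; less far the less uphill that next step is.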